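Look at the reaction as drawn: `N#CC[C@@H]1C[C@@H:1]2[CH:8]=[N:6][C@H:3]1[N:9]=[N:2]2>>N#CC[C@@H]1C[CH:1]=[CH:8][N:6]=[CH:3]1.[N:2]#[N:9]`. Start with the two carbons that hold the nitrogen bridge, C1 and C3. You see that C3 carries N9 and N6, and that it sits next to the ring carbon bearing the cyanomethyl group. C1 carries N2 and C8, and its other ring neighbour is a methylene group. C8 and N6 share a double bond, and so do N2 and N9. What has to change? C1-N2 breaks and N9-C3 breaks. Within the ring, C1-C8 rises to a double bond, C3-N6 rises to a double bond, and N6-C8 drops to a single bond; in the bridge, N2-N9 rises to a triple bond. What stays is a six-membered ring, and dinitrogen leaves.

As drawn, from left to right, this step is a retro-Diels-Alder loss of dinitrogen from the bridged adduct of an azine and an alkene or allene.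

Now, what would you forecast from the drawing alone? From the structures one would expect a single stage, with one transition state and both carbon-nitrogen bonds lengthening in the same event. The forecaster reasoned that N9-C3 would stretch earlier, since the electrons released from it should flow straight into the developing C3-N6 double bond, and that C1-N2 would follow within the same stage. The forecaster thought that both carbon-nitrogen bonds must stretch before triple-bond character sets in between the nitrogens, and it concluded that the transition state would be central. The forecaster inferred a barrier height from nitrogen loss in bridged azo compounds.

Now let us walk along the path. The setting, unless another is named: electronic energy, B3LYP-D3(BJ)/def2-SVP, the gas phase, with a barrier measured from the minimum at the reactant end of the path. The bond orders are of Wiberg's kind, in the IAO basis and the charges are IAO charges.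

Where does the transition state lie? The transition state is reached at 27% of the stretch of the path in which the bonds change. The blind forecast that the transition state would be central does not hold: judged by how far the bond changes have come at the transition state, 39% on average (under 40% early, over 60% late), the transition state is early; the per cent of the stretch says where it lies on the way, which is another measure. Look at C1-N2 and N9-C3: at 27% of the stretch of the path in which the bonds change, the electronic energy at B3LYP-D3(BJ)/def2-SVP in the gas phase is 7.8 kcal/mol above the minimum at the reactant end of the path, with C1-N2 at 1.87 Å (bond order 0.55), N9-C3 at 1.79 Å (0.59).

How high is that saddle point? The climb comes out as an 11.2 kcal/mol barrier in electronic energy above the minimum at the reactant end of the path at ωB97M-V/def2-TZVP//B3LYP-D3(BJ)/def2-SVP in the gas phase. Beside it stands a 7.8 kcal/mol barrier in electronic energy above the minimum at the reactant end of the path at B3LYP-D3(BJ)/def2-SVP in the gas phase. The blind forecast of 29.0 kcal/mol for the barrier in electronic energy above the minimum at the reactant end of the path at B3LYP-D3(BJ)/def2-SVP in the gas phase was 21.2 kcal/mol too high.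

Do C1-N2 and N9-C3 change together or one after the other? C1-N2 and N9-C3 are about equally far along at the transition state. C1-N2 reaches half of its change at 33% of the stretch of the path in which the bonds change, and N9-C3 reaches half of its change at 36% of that stretch. As for the sequence, the blind forecast that N9-C3 would change before C1-N2 along the path stays open: the calculation does not settle it.

Then look at C1-N2 and N9-C3 again: at 74% of the stretch of the path in which the bonds change, the electronic energy at B3LYP-D3(BJ)/def2-SVP in the gas phase is 11.6 kcal/mol below the minimum at the reactant end of the path, with C1-N2 at 2.34 Å (bond order 0.10), N9-C3 at 2.24 Å (0.12). At 74% of that stretch the path is not yet at its end: the energy there lies 21.5 kcal/mol above the minimum at the product end of the path. The calculation gives a reaction energy that comes to -33.1 kcal/mol in electronic energy between the minima at the two ends of the path at B3LYP-D3(BJ)/def2-SVP in the gas phase. The blind forecast that the path would run in one stage holds: the path has a single stage.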